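`Fc1ccccc1-c1ccccc1[C:6]1=[CH:4][C:8](=[O:10])[C:7](=[O:1])[O:9]1`

An aryl group sits on C6, and two carbonyl groups, at C7 and C8, stand next to each other in the reaction as drawn: `Fc1ccccc1-c1ccccc1[C:6]1=[CH:4][C:8](=[O:10])[C:7](=[O:1])[O:9]1>>Fc1ccccc1-c1ccccc1[C:6]([CH:4]=[C:8]=[O:10])=[O:9].[C-:7]#[O+:1]`.

The step drawn here, read from left to right, is a loss of carbon monoxide from a furan-2,3-dione to an alpha-oxoketene.

The reactant `[O:10]=[C:8]1[CH:4]=[C:6](c2ccccc2-c2ccccc2F)[O:9][C:7]1=[O:1]` has a five-membered ring of C6, C4, C8, C7 and O9, and O9 is the one ring atom that is no carbon. C7 bears the oxygen O1 outside the ring and is bonded to O9, as the carbonyl carbon of a cyclic ester. C8 bears the oxygen O10 and stands between C7 and C4 as a ketone carbon. C4 bears one hydrogen and is joined to C6 by the double bond of the ring. The aryl group is a benzene ring whose carbon next to the point of attachment bears a second benzene ring, and that second ring has a fluorine atom on the carbon next to the junction of the two rings. Two bonds break, O9-C7 and C7-C8, and C7 leaves with O1 as `[C-:7]#[O+:1]`, where C7-O1 is drawn as a triple bond. O9-C6 rises to a double bond, and C6 is then a ketone carbon bearing the aryl group. C4-C6 drops to a single bond. C8-C4 rises to a double bond, and C8, bonded to C4 and O10 alone, is the ketene carbon of `O=C=CC(=O)c1ccccc1-c1ccccc1F`.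

The geometries are those optimised in the gas phase, and a solvent model enters by single-point energies on them; every barrier is taken from the reactant at its lowest located minimum; every barrier here is an electronic energy at B3LYP-D3(BJ)/def2-SVP. For this step a barrier of 31.5 kcal/mol in a conductor-like polarizable continuum model of acetonitrile stands beside one of 32.5 kcal/mol in the SMD (solvation model based on density) continuum model of acetonitrile, and the shift is +1.0 kcal/mol. Taking the 368 counted steps of the class together, the barrier shifts by a median of +1.2 kcal/mol, in eight of ten steps by +0.9 kcal/mol to +1.5 kcal/mol; this step is one of the counted; it lies within that span. For a further step that belongs to this class, to get the barrier in the SMD model of acetonitrile, add 1.2 kcal/mol to the one in the conductor-like model of acetonitrile; the margin that goes with the estimate is 0.3 kcal/mol, the span's greatest distance from the median; no error of a continuum model is in that margin, only the spread of the shift. Worked through for this step, 31.5 kcal/mol plus 1.2 kcal/mol equals 32.7 kcal/mol; computed in the SMD model of acetonitrile, the barrier is 32.5 kcal/mol, and that leaves 0.2 kcal/mol, inside the margin; had nothing been added, 1.0 kcal/mol would lie between the two.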